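Let us start at the board with the bonds that change in `[CH3:5][C:9]#[N:2].C/[CH:6]=[CH:3]\[NH2:10]>>[H]/[N:10]=[CH:3]/[CH2:6]C.[NH:2]=[C:9]=[CH2:5]`. We have a nitrile carrying a methyl group, and next to it an enamine whose amino group sits on a carbon-carbon double bond. Two hydrogens change hands: C6-H5 forms, H10-N2 forms, C5-H5 breaks and N10-H10 breaks. For the places on the path, each end of the path is one complex in which the molecules lie side by side.

In the order reactant end of the path, transition state, product end, the bonds that change have these Wiberg orders (IAO basis, at B3LYP-D3(BJ)/def2-SVP): C6-H5 0.01, 0.70, 0.92; H10-N2 0.01, 0.14, 0.80; C5-H5 0.92, 0.19, 0.00; N10-H10 0.90, 0.73, 0.09; C5-C9 1.08, 1.35, 1.79; C9-N2 2.87, 2.54, 2.13; N10-C3 1.17, 1.59, 1.95; C3-C6 1.78, 1.17, 1.02.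

C5-H5 is the bond from the nitrile's methyl carbon to the hydrogen that the enamine's alkene carbon receives, and H10-N2 joins the amino hydrogen to the nitrile nitrogen. In the calculation, of the bonds that form or break, C5-H5, which breaks, has come furthest at the transition state, 79% of its change in bond order, and H10-N2, which forms, least, 16%.

C5-H5 makes up 67% of the stretching of the four forming and breaking bonds in the transition state's imaginary mode (228i cm-1): the largest share.

The IAO charges on the named atoms, at B3LYP-D3(BJ)/def2-SVP, in e, again at the reactant end of the path, the transition state and the product end: H5 0.19, 0.18, 0.15; C5 -0.43, -0.56, -0.48; C9 0.15, 0.15, 0.21; N2 -0.26, -0.42, -0.38; H10 0.26, 0.28, 0.27; N10 -0.48, -0.33, -0.42; C3 -0.03, 0.10, 0.08; C6 -0.25, -0.28, -0.25.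

N2 is the terminal nitrogen of the cyano group, bonded as drawn only to C9. We find that among the named atoms N2 has become more negative by 0.16 e on the way to the transition state, more than any other.

N10 is the amino nitrogen of the enamine, and C3 is the alkene carbon that bears it. The computed charges show that on the way to the transition state N10 and C3 have become more positive by 0.15 e and 0.13 e: the two largest such shifts among the named atoms.

The Wiberg orders of an atom's own changing bonds, summed at the reactant end of the path, then at the transition state, then at the product end: N2 (H10-N2 and C9-N2): 2.88, 2.68, 2.93, with its lowest value at the transition state; N10 (N10-H10 and N10-C3): 2.07, 2.32, 2.04, with its highest value at the transition state; C3 (N10-C3 and C3-C6): 2.95, 2.76, 2.97, with its lowest value at the transition state.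

The reacting atoms of the two molecules close a ring of eight at the transition state, and for passing through it the calculation gives a barrier of 40.0 kcal/mol in electronic energy above the separated molecules at ωB97M-V/def2-TZVP//B3LYP-D3(BJ)/def2-SVP in the gas phase.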